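Which bonds break and which are made, reading from left to right, in `O=[S@:9]1[O:7][CH2:3][CH:8]=[CH:6][C@H:1]1c1ccc(Br)cc1>>O=[S:9]=[O:7].Brc1ccc(/[CH:1]=[CH:6]/[CH:8]=[CH2:3])cc1`? As drawn, from left to right, this step is a retro-hetero-Diels-Alder loss of sulfur dioxide from a sultine to a diene. C1-S9 and C3-O7 are the two bonds that break. No link joins atoms that were apart: each new bond is a second bond between atoms already joined. C1-C6 rises to a double bond, C8-C3 rises to a double bond, O7-S9 rises to a double bond, and C6-C8 drops to a single bond. The reactant is a six-membered ring of S9, O7, C3, C8, C6 and C1, with a double bond between C6 and C8. S9 bears a further oxygen, doubly bonded and outside the ring. C1 carries one hydrogen and a para-bromophenyl group, and C3 is a methylene with two hydrogens. C1 and S9 are drawn as stereocentres. The product side has two separate molecules. One is sulfur dioxide, in which S9 has double bonds to O7 and to the other oxygen. The other is an open chain of four carbons, C1, C6, C8 and C3, with the para-bromophenyl group on C1 and a methylene end at C3. Its C1-C6 double bond is drawn trans. Electronic energies in the gas phase are used throughout; only the level of the energy changes: the geometries are those of B3LYP-D3(BJ)/def2-SVP; a reaction energy is the difference between the separate, relaxed molecules of the two sides. At B3LYP-D3(BJ)/def2-SVP this step's reaction energy is 11.7 kcal/mol; at ωB97M-V/def2-TZVP it is 6.3 kcal/mol; the shift is -5.4 kcal/mol. Within the class, over 326 counted steps, the median shift is -5.8 kcal/mol and eight of ten fall between -6.9 kcal/mol and -4.1 kcal/mol; this step, one of those counted, lies inside that span. With a further step of this class in hand, take 5.8 kcal/mol off its reaction energy at B3LYP-D3(BJ)/def2-SVP to estimate the one at ωB97M-V/def2-TZVP, allowing 1.7 kcal/mol, that span's farthest reach from its median; such a margin covers the move from one level to the other and says nothing of the error left at the second. This step by the rule: 11.7 kcal/mol less 5.8 kcal/mol comes to 5.9 kcal/mol; at ωB97M-V/def2-TZVP the calculation gives 6.3 kcal/mol, a gap of 0.4 kcal/mol, inside the margin.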